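A forecaster working blind on this case could see the two structures, the bonds that change, the level, the medium and the question put; no number from any calculation was in view, neither an energy nor a length. The step drawn here, read from left to right, is an allylboration of an aldehyde. Partner A is `[CH2:8]=[CH:2][CH2:9][B:3](OC)OC`, which bears C2, B3, C8 and C9, and partner B is `[O:7]=[CH:5]CF`, which bears C5 and O7. In partner A, B3 carries two methoxy groups and is joined to C9, which leads through C2 to the terminal carbon C8; C2 and C8 share the double bond. In partner B, C5 is the carbonyl carbon, doubly bonded to O7 and carrying a hydrogen and a fluoromethyl group. Two bonds must form, C8-C5 and B3-O7, and one must break, C9-B3. C2-C9 rises to a double bond, while C8-C2 and O7-C5 each drop to a single bond. In the product O7 links B3 to C5, and the chain, once bound through C9 to boron, is bound through C8 to C5, with C9 as the new terminal methylene. C8, C5, O7, B3, C9 and C2 make up the ring of the transition state, which is a chair.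

From these structures alone, a few lines of reasoning would suggest themselves. The forecaster reasoned that the fluoromethyl group would activate the carbonyl carbon and lower the barrier. The forecaster reasoned that the two methoxy groups would temper the Lewis acidity of boron and raise the barrier. The forecaster judged these two effects against each other to arrive at a figure. The forecaster expected boron to be turning tetracoordinate at the saddle point, with the new B3-O7 bond fairly advanced but still stretched. It reasoned that C8-C5 would be the longer and later contact. The forecaster concluded that the transition state should be early because the step would release energy and the carbon-carbon bond would still be long.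

The calculation locates a saddle point with a single imaginary frequency of 255i cm-1, and the path runs in one stage. Energies are given in electronic energy at ωB97M-V/def2-TZVP//B3LYP-D3(BJ)/def2-SVP in the gas phase, unless something else is named, and a barrier is counted from the separated molecules. Keeping the structures of the saddle point and of the minima on both sides as B3LYP-D3(BJ)/def2-SVP gave them, the barrier in electronic energy above the separated molecules in the gas phase is 3.2 kcal/mol at M06-2X/6-311+G(d,p), 7.5 kcal/mol at ωB97X-D/6-311+G(d,p) and 5.1 kcal/mol at ωB97M-V/def2-TZVP. The blind forecast of 17.0 kcal/mol for the barrier in electronic energy above the separated molecules at ωB97M-V/def2-TZVP//B3LYP-D3(BJ)/def2-SVP in the gas phase was 11.9 kcal/mol too high. For the step as a whole, the calculation gives a reaction energy of -46.7 kcal/mol in electronic energy between the separate, relaxed molecules of the two sides at ωB97M-V/def2-TZVP//B3LYP-D3(BJ)/def2-SVP in the gas phase.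

The cost to each partner of reaching its shape at the saddle point comes next. The electronic distortion energy of partner A at B3LYP-D3(BJ)/def2-SVP in the gas phase, 25.6 kcal/mol, is larger than that of partner B, 6.2 kcal/mol. The partners then meet with an electronic interaction energy of -33.3 kcal/mol between the two distorted partners at the transition state at B3LYP-D3(BJ)/def2-SVP in the gas phase. On the frontier orbitals of the separated partners, the gap from the HOMO of partner B to the LUMO of partner A at B3LYP-D3(BJ)/def2-SVP, 8.2 eV, is larger than the gap from the HOMO of partner A to the LUMO of partner B at B3LYP-D3(BJ)/def2-SVP, 5.3 eV.

The geometry of the saddle point now speaks to the two new contacts. For the carbon-carbon contact, the path ends with C8-C5 measuring 1.54 Å at the product end of the path, and its saddle point shows C8-C5 measuring 2.35 Å at the transition state. The forecast of 2.20 Å for C8-C5 was 0.15 Å too short, which counts as a hit. For the boron-oxygen contact, the path ends with B3-O7 measuring 1.37 Å at the product end of the path, and its saddle point shows B3-O7 measuring 1.67 Å at the transition state. The forecast of 1.90 Å for B3-O7 was 0.23 Å too long. The boron-carbon bond starts from C9-B3 measuring 1.59 Å at the reactant end of the path and reaches C9-B3 measuring 1.69 Å at the transition state.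

The remaining question is the look of the saddle point. Bond orders are Wiberg bond orders in the IAO basis and charges are IAO charges, at B3LYP-D3(BJ)/def2-SVP. The three bonds that form or break stand at a bond order of 0.24 for C8-C5 at the transition state, a bond order of 0.56 for B3-O7 and a bond order of 0.75 for C9-B3. The other three changing bonds show a bond order of 1.16 for C2-C9, a bond order of 1.66 for C8-C2 and a bond order of 1.52 for O7-C5. C8-C5 has made 23% of its change in bond order, B3-O7 has made 49% of its change in bond order, and C9-B3 has made 21% of its change in bond order. B3-O7 is further along than C8-C5 at the transition state, and along the path B3-O7 changes before C9-B3. On average the three forming and breaking bonds stand at 31% of their change in bond order at the transition state, with a synchronicity of 0.71 at the transition state. The blind forecast that the transition state would be early holds: the saddle point is early.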